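In `CC(C)/[CH:1]=[S+:9]/[O-:3].C/[CH:2]=[CH:8]/C(F)(F)F>>CC(C)[C@H:1]1[S:9][O:3][C@H:8](C(F)(F)F)[C@H:2]1C`, an isopropyl group sits on C1, a methyl group on C2 and a trifluoromethyl group on C8. The step drawn here, read from left to right, is a 1,3-dipolar cycloaddition of a sulfine (a thiocarbonyl oxide) to an alkene. This sulfine has two forms, and this step starts from the one with the larger group on carbon across from the oxygen; its barrier and reaction energy count from that form alone. C1 carries one hydrogen and a double bond to S9; S9 has a formal positive charge and a single bond to O3, which has a formal negative charge. C2 and C8 each carry one hydrogen and share the double bond of the alkene. Two bonds form: C1-C2 between the carbon end of the sulfine and one alkene carbon, O3-C8 between the oxygen and the other alkene carbon. C1-S9 drops to a single bond, and C2-C8 drops to a single bond. The product is drawn without formal charges. Its five-membered ring holds one sulfur, one oxygen and three carbons, and each of these carbons is drawn as a stereocentre with a defined configuration. One level serves throughout, B3LYP-D3(BJ)/def2-SVP, and the energies are electronic; the zero of every barrier is the separated molecules; a solvent model enters by single points alone, on the geometries optimised in the gas phase. For this step a barrier of 9.6 kcal/mol in the gas phase stands beside one of 10.8 kcal/mol in a conductor-like polarizable continuum model of toluene: a change of +1.2 kcal/mol. Looking at all 492 counted steps of this class, the median of the shifts is +1.3 kcal/mol, and +0.7 kcal/mol to +1.9 kcal/mol is the span of eight in ten; this step is one of the counted; it lies within that span. When a further step of the class is taken up, add 1.3 kcal/mol to its barrier in the gas phase to estimate the one in the conductor-like model of toluene, in most cases within 0.6 kcal/mol, the span's greatest distance from the median; the margin tells how well the one medium's barrier can stand in for the other's, nothing on the continuum model's accuracy. Taking this step as the case, 9.6 kcal/mol plus 1.3 kcal/mol is 10.9 kcal/mol, while the conductor-like model of toluene gives 10.8 kcal/mol, so that 0.1 kcal/mol lies between the two, inside the margin; without the 1.3 kcal/mol of the rule the gap is 1.2 kcal/mol.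

How often such an estimate holds was counted on some computed cases of the class; for further cases it may hold less often.

A basis as small as def2-SVP describes oxidised sulfur poorly. On the same geometries the more reliable ωB97M-V/def2-TZVP gives this step a gas-phase barrier of 21.7 kcal/mol.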